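What would a chemist make of `[H]/N=[CH:4]/[C:6](C)=[C:2](/C)[O:9]C` on first sight? The forecaster thought of a single ring of four reacting atoms that would carry the whole step. The forecaster pictured the methoxy oxygen swinging over to the imine carbon while an alkyne is released.

What do the drawn structures require? In the reactant, O9 is bonded to C2, and C6 is bonded to C4. In the products `[H]/N=[CH:4]/[O:9]C` and `C[C:2]#[C:6]C`, O9 is bonded to C4. So C4-O9 forms, C6-C4 breaks and C2-O9 breaks. No hydrogen changes its place between the two sides.

How high did the forecaster expect the barrier to be? The forecaster reasoned that a four-membered arrangement of this kind is punished by its orbital topology. It reasoned that the imine nitrogen would make C4 willing to accept an oxygen lone pair, and that this help should count for little. The forecaster judged the methoxy oxygen a poor leaving group from the carbon that holds it. It thought that freeing an alkyne from an unsaturated carbon would be costly. The barrier was expected to be set by the four-membered ring itself.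

Where did the forecaster expect the transition state to stand? The forecaster argued that the barrier would come from the electronic penalty of the ring, not from the stability of the products. On that reasoning it guessed a central transition state.

What lengths were guessed for the two breaking bonds? The forecaster expected both to be stretched by a comparable fraction. It thought that the carbon-carbon bond should be the more stretched of the two in absolute length.

What does the saddle point look like in the calculation? Its geometry shows C4-O9 at 1.57 Å and C6-C4 at 1.68 Å and C2-O9 at 1.95 Å at the transition state.

How is the change in each bond counted? Here bond orders are Wiberg bond orders in the IAO basis and charges are IAO charges, at B3LYP-D3(BJ)/def2-SVP on the data set's geometries. On the bond to the leaving oxygen and the carbon-carbon bond: the bond order of C6-C4 at the transition state, 0.67, is larger than that of C2-O9, 0.35. For the new bond the calculation gives a bond order of 0.69 for C4-O9 at the transition state, and for the carbon pair that becomes the alkyne it gives a bond order of 2.07 for C2-C6.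

How far has each bond come? On the two bonds at C4: C4-O9 stands at 62% of its change in bond order, and C6-C4 stands at 36% of its change in bond order. For the third bond, C2-O9 stands at 65% of its change in bond order. As an average, the three forming and breaking bonds have made 54% of their change in bond order on average.

What do the energies refer to? A convention applies: unless something else is named, an energy here is an electronic energy at B3LYP-D3/TZVP in the gas phase, and a barrier is counted from the reactant as the data set optimised it on its own. The energies are the RGD1 data set's own, at B3LYP-D3/TZVP; the set assigned the saddle point to this reaction with a trained classifier and reports no path followed from it at a DFT level; bond orders and charges are ours, at B3LYP-D3(BJ)/def2-SVP on the data set's geometries.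

How high is the saddle point? The calculation gives a barrier of 85.2 kcal/mol in electronic energy at B3LYP-D3/TZVP in the gas phase (above the reactant as the data set optimised it on its own).

What does the step cost between its two sides? The calculation gives a reaction energy of 25.6 kcal/mol in electronic energy at B3LYP-D3/TZVP in the gas phase (between the molecules of the two sides, each as the data set optimised it on its own).

What stands against the back reaction? The calculation gives a 59.6 kcal/mol reverse barrier in electronic energy at B3LYP-D3/TZVP in the gas phase (above the separate products, each as the data set optimised it on its own).

What became of each guess? On the barrier: the blind forecast of 58.0 kcal/mol for the barrier in electronic energy at B3LYP-D3/TZVP in the gas phase (above the reactant as the data set optimised it on its own) came out 27.2 kcal/mol too low.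

On the place of the transition state: the blind forecast that the transition state would be central holds: this is a central transition state.

On the carbon-carbon bond: the blind forecast of 2.05 Å for C6-C4 at the transition state came out 0.37 Å too long.

On the bond from C2 to the oxygen: the forecast of 1.95 Å for C2-O9 came out exactly right, which counts as a hit.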